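`[Pd+:5]([c:3]1ccc2nc(NC(=O)c3ccc(C(C)(C)C)cc3)cn2c1)(<-[P:2](C)(C)C)<-[OH:4][B-:6]1([c:1]2ccc(F)cc2)OCCO1`

I start at the metal. Next to Pd5 I see carbon C3 of a fused aromatic bicycle and the hydroxy oxygen O4. `[Pd+:5]([c:3]1ccc2nc(NC(=O)c3ccc(C(C)(C)C)cc3)cn2c1)(<-[P:2](C)(C)C)<-[OH:4][B-:6]1([c:1]2ccc(F)cc2)OCCO1>>[Pd:5]([c:3]1ccc2nc(NC(=O)c3ccc(C(C)(C)C)cc3)cn2c1)(<-[P:2](C)(C)C)([c:1]1ccc(F)cc1)<-[OH:4][B:6]1OCCO1` Pd5 carries trimethylphosphine through P2 The bicycle holds a pyridine-type ring fused to an imidazole-type ring. Far from the metal, it carries an amide whose carbonyl leads to a benzene ring with a tert-butyl group.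

O4 gives both its electrons to Pd5 and is also bonded to B6, which makes it the bridge between metal and boron. B6 carries a negative charge. It holds O4, the oxygens of an ethylene glycol ring, and C1 of a para-fluorophenyl group. Pd5 carries the positive charge.

After the arrow, the charges are gone. Pd5 holds C1 as well as C3, and O4 still sits on both Pd5 and B6. B6 keeps O4 and its ring oxygens.

What happens here is a transmetalation, in which an aryl group moves from boron to palladium. Pd5-C1 forms and C1-B6 breaks. This is one step of the cycle, from a complex taken as formed.

Now I ask my questions. Where do the groups around Pd5 stand at the saddle? How far has C1 travelled from boron to metal by then? Does the bridge through O4 tighten or loosen? How does boron change its shape? Do the metal's other bonds respond? What does the step cost, and where does it end in energy?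

I begin with the arrangement around the metal. At the top C1 stands opposite P2, and O4 opposite C3. The angle P2-Pd5-C1 goes from 176° at the top to 175° at the finish.

Next I follow the migrating carbon. At the outset Pd5-C1 is 2.31 Å, at the top 2.14 Å, at the finish 2.04 Å. C1-B6 is 1.65 Å at the outset and 2.04 Å at the top.

I turn to the bridge and to boron. At the top B6-O4 comes to 1.46 Å; it is 1.54 Å at the outset and 1.39 Å at the finish. The sum of the three oxygen-boron-oxygen angles at B6 reads 343° at the top, against 328° at the outset and 360° at the finish.

Then I check the metal's other partners. Pd5-P2 is 2.22 Å at the outset, 2.29 Å at the top and 2.35 Å at the finish. Pd5-C3 reads 1.99 Å at the top, against 1.99 Å at the outset and 1.98 Å at the finish.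

Last come the energies, and first I fix how to read them. The medium is the gas phase, the energy electronic, the zero the starting minimum; a free energy is named as such. Behind the numbers is a neural network potential, OrbMol v2, built to match ωB97M-V/def2-TZVPD; only one starting conformer was followed. I write down a barrier of 11.7 kcal/mol in electronic energy and 13.1 kcal/mol in electronic energy for the reverse step. Beside these I set 10.8 kcal/mol as a free energy of activation (298 K, low modes after Grimme). The second minimum sits 1.4 kcal/mol below the first in electronic energy. Counted in free energy, end minus start is -2.2 kcal/mol.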